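The bonds to be made and broken are read from the labels of the reaction as drawn: `FC(F)(F)[C:2]#[N+:8][N-:5]c1ccccc1.[CH2:6]=[O:9]>>FC(F)(F)[C:2]1=[N:8][N:5](c2ccccc2)[CH2:6][O:9]1`. The step drawn here, read from left to right, is a 1,3-dipolar cycloaddition of a nitrile imine to a carbonyl group. Two bonds form, C2-O9 and N5-C6, and in the drawing no atom leaves its partner. The nitrile imine `FC(F)(F)[C:2]#[N+:8][N-:5]c1ccccc1` is an open chain of three atoms, C2, N8 and N5, with a substituent at each end. C2 bears the trifluoromethyl group and is triply bonded to N8. N8 carries a formal positive charge and is singly bonded to N5, which carries a formal negative charge and the phenyl group. The second molecule, `[CH2:6]=[O:9]`, is formaldehyde: its carbon C6 bears two hydrogens and is doubly bonded to its oxygen O9. The new bond C2-O9 joins the nitrile carbon to the carbonyl oxygen, and the new bond N5-C6 joins the negatively charged nitrogen to the carbonyl carbon. In the product `FC(F)(F)[C:2]1=[N:8][N:5](c2ccccc2)[CH2:6][O:9]1`, these atoms make up a five-membered ring. C2-N8 is a double bond there, and O9-C6 drops to a single bond. The formal charges on N8 and N5 are gone, and the product is drawn neutral. N8 bears no substituent, and C6 is a methylene group between N5 and O9. One level serves throughout, B3LYP-D3(BJ)/def2-SVP, and the energies are electronic; each barrier stands above the separated molecules; nothing was optimised in a solvent model: the gas-phase geometries are kept, and the energy in such a model is computed on them as they are. For this step the calculation gives a barrier of 2.7 kcal/mol in the gas phase and of 3.8 kcal/mol in a conductor-like polarizable continuum model of toluene, a shift of +1.1 kcal/mol with the change of medium. With 54 steps of this class counted, a median shift of +1.6 kcal/mol is found, and a span of +1.0 kcal/mol to +2.1 kcal/mol for eight of ten; this step is one of the counted; it lies within that span. For a further step that belongs to this class, the barrier in the conductor-like model of toluene is estimated as the one in the gas phase plus 1.6 kcal/mol; the margin on that is 0.6 kcal/mol (so far does the span reach from its median); no error of a continuum model is in that margin, only the spread of the shift. With this step's own numbers the rule reads 2.7 kcal/mol plus 1.6 kcal/mol, or 4.3 kcal/mol; the calculation in the conductor-like model of toluene gives 3.8 kcal/mol; the two lie 0.5 kcal/mol apart, inside the margin; without the 1.6 kcal/mol of the rule the gap is 1.1 kcal/mol.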